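Let us put the step on the board and take it slowly: `C[C:2]#[N+:4][C-:8](c1ccc([N+](=O)[O-])cc1)[CH:3]=[CH2:9]>>C[C:2]1=[N:4][C:8](c2ccc([N+](=O)[O-])cc2)=[CH:3][CH2:9]1`. One bond has to be made, C2-C9, and the drawing has no bond that breaks outright. In the drawing, C3-C9 drops to a single bond, C8-C3 rises to a double bond, and C2-N4 is drawn triple on the left and double on the right. As drawn, from left to right, this step is a 1,5-electrocyclisation of a C-vinyl nitrile ylide.

Let us read the left-hand structure along its chain. The atoms run C2, N4, C8, C3, C9, with a methyl group on C2 and a para-nitrophenyl group on C8. N4 carries a formal plus charge and C8 a formal minus charge; on the right both atoms are neutral as drawn. C9 is a terminal methylene carbon on the left. C2 and C9 are the two ends of the chain, so joining them closes a ring. The product as drawn holds a five-membered ring with one nitrogen in it, and the para-nitrophenyl group stays outside that ring as a substituent.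

What we want from the path is a height and a position, and we ask for each when we reach it. Two conventions go on the board now. Energies are given in electronic energy at B3LYP-D3(BJ)/def2-SVP in the gas phase, unless something else is named, and a barrier is counted from the minimum at the reactant end of the path. The bond orders are of Wiberg's kind, in the IAO basis. The path has a single stage.

We keep our eyes on the pair C2 and C9. In the calculation, 4% into the stretch of the path in which the bonds change, the electronic energy at B3LYP-D3(BJ)/def2-SVP in the gas phase stands at 8.1 kcal/mol above the minimum at the reactant end of the path; C2-C9 is 2.73 Å long (bond order 0.13).

How high is the barrier on this path? The calculation gives a barrier of 11.7 kcal/mol in electronic energy above the minimum at the reactant end of the path at B3LYP-D3(BJ)/def2-SVP in the gas phase. Beside it stands a barrier of 8.9 kcal/mol in electronic energy above the minimum at the reactant end of the path at ωB97M-V/def2-TZVP//B3LYP-D3(BJ)/def2-SVP in the gas phase.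

Where does the transition state lie? The transition state lies at 32% of the stretch of the path in which the bonds change.

What does the extent of the bond change say about that transition state? Judged by how far the bond change has come at the transition state, 25% (under 40% early, over 60% late), the transition state is early; the per cent of the stretch says where it lies on the way, which is another measure.

At which point of the stretch has C2-C9 come to the middle of its change? C2-C9 reaches half of its change at 51% of the stretch of the path in which the bonds change.

The pair to look at stays C2 and C9. Next, 49% into the stretch of the path in which the bonds change, the electronic energy at B3LYP-D3(BJ)/def2-SVP in the gas phase stands at 8.7 kcal/mol above the minimum at the reactant end of the path; C2-C9 is 2.22 Å long (bond order 0.51). At 49% of that stretch the path is not yet at its end: the energy there lies 50.8 kcal/mol above the minimum at the product end of the path. The step as drawn comes with a reaction energy of -42.1 kcal/mol in electronic energy between the minima at the two ends of the path at B3LYP-D3(BJ)/def2-SVP in the gas phase. On the same geometries the more reliable ωB97M-V/def2-TZVP gives this step a reaction energy of -52.0 kcal/mol.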